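On the left of `O=[CH:5][C:4](O)(O)[CH2:7][OH:3]>>O[C:4](O)=[CH2:7].O=[CH:5][OH:3]`, the aldehyde carbon C5 is bonded to C4, which carries two hydroxyl groups, and C4 is bonded to the methylene carbon C7, which carries the hydroxyl oxygen O3.

The steps classed with this one are steps that start from one molecule, taken from two public data sets and computed anew; they share one pattern of bonds with it: a carbon-oxygen bond forms, a carbon-carbon bond breaks, a carbon-oxygen bond breaks and a carbon-carbon single bond becomes a double bond. Of a structure only the changing bonds, and which of them have an atom in common, decide on membership; 10 non-hydrogen atoms is the largest member's size.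

The reactant `O=[CH:5][C:4](O)(O)[CH2:7][OH:3]` is one open chain of three carbons, with no ring and no formal charge as drawn. C4 stands in the middle of that chain, and its four bonds go to two oxygens and two carbons. C5 holds a hydrogen and a doubly bonded oxygen, while C7 holds two hydrogens. O3 is three bonds away from C5 along the chain. In this one step, the C5-O3 bond forms and the C7-O3 bond breaks, which passes O3 from one end of the chain to the other. The C4-C5 bond breaks as well, and that cuts the aldehyde carbon out of the chain. C4-C7 rises to a double bond. At the saddle point, C4, C5, C7 and O3 form a ring of four atoms. Two molecules come out of the one. C5 now bears O3 with its hydrogen beside the doubly bonded oxygen, which makes formic acid, `O=CO`. The new double bond gives `[CH2:7]=[C:4](O)O`, an alkene with two hydroxyl groups on C4 and a methylene end at C7.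

Both barriers are electronic energies in the gas phase, counted from the minimum at the reactant end of the path, on geometries from B3LYP-D3(BJ)/def2-SVP. From B3LYP/def2-SVP to B3LYP-D3(BJ)/def2-SVP this step's barrier goes from 60.2 kcal/mol to 59.9 kcal/mol: by -0.3 kcal/mol. The class's own record, 343 steps computed alike: a median move of -0.1 kcal/mol, eight of ten from -0.8 kcal/mol to +0.4 kcal/mol: this step lies inside that span. A small median move, -0.1 kcal/mol: the allowance is what to mind; for a next step of this class computed alike, add the class's median to its barrier at B3LYP/def2-SVP and allow 0.7 kcal/mol either way for the barrier at B3LYP-D3(BJ)/def2-SVP: eight of ten or more of the counted steps lay inside. This step's own two misses: 0.3 kcal/mol with nothing added, 0.2 kcal/mol with the median added (60.1 kcal/mol against 59.9 kcal/mol); the second is within the allowance. This step belongs to the 343 steps counted.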